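A forecaster with only the drawn structures could see which bonds change and what was being asked. It could see no energy, no length and no charge from any calculation. Read it the way you read a scheme on the board: the step as drawn is `CC(=O)[CH:6]=[N+:8]=[N-:9].C[C:1]#[C:4]C1CCCC1>>CC(=O)[C@@H:6]1[N:8]=[N:9][C:4](C2CCCC2)=[C:1]1C`.

As drawn, from left to right, this step is a 1,3-dipolar cycloaddition of a diazo compound to an alkyne.

Partner A is `CC(=O)[CH:6]=[N+:8]=[N-:9]`, which bears C6, N8 and N9, and partner B is `C[C:1]#[C:4]C1CCCC1`, which bears C1 and C4.

Start with the drawing. In partner A, C6 carries a hydrogen and an acetyl group and is double-bonded to N8, and N8 is double-bonded to the end nitrogen N9. N8 carries the formal plus charge and N9 the formal minus. In partner B, the triple bond C1-C4 has a methyl group on C1 and a cyclopentyl group on C4. Two bonds form, C6-C1 and N9-C4, and they close a ring of five atoms. C6 keeps its hydrogen and its acetyl group and becomes a ring atom. The methyl group stays on C1 and the cyclopentyl group stays on C4, so N9 ends up joined to the carbon with the cyclopentyl group. In the product, C6-N8 is a single bond, while N8-N9 and C1-C4 are drawn double.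

The forecaster reasoned that the acetyl group would draw electron density from the dipole, so the dipole should act mostly as the acceptor. It expected the dialkyl alkyne to act as the donor. In such a pairing the carbon end of the diazo unit should be the more reactive one, so C6-C1 should be the more developed bond at the transition state. The forecaster thought the nitrogen end a weaker partner, and it expected N9-C4 to trail. The cyclopentyl group on C4 was thought to keep that contact long as well. The forecaster judged an alkyne a poorer partner than an alkene, with stiffer pi bonds and a new ring that would force the substituents to bend. It reasoned that a branched group on one end of the triple bond would add an extra cost on approach. The forecaster concluded that the climb from the encounter complex would carry both costs. It also concluded that both new bonds would still be long with the pi systems partly reorganized, and it judged the transition state to be central.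

Now to the optimised saddle point, where the reacting atoms form a ring of five atoms and the acetyl group is s-trans. The carbon-carbon contact comes out with C6-C1 at 2.28 Å at the transition state. The forecast of 2.25 Å for C6-C1 was 0.03 Å too short, which counts as a hit. On the nitrogen side, the optimised structure has N9-C4 at 2.20 Å. The forecast of 2.55 Å for N9-C4 was 0.35 Å too long. The finished ring has C6-C1 at 1.51 Å at the product end of the path and N9-C4 at 1.43 Å.

Lengths are one measure of progress, and bond orders are another. The charges are IAO charges and the bond orders are of Wiberg's kind, in the IAO basis, at B3LYP-D3(BJ)/def2-SVP. The bond order of C6-C1 at the transition state, 0.29, and that of N9-C4, 0.30, are about the same. The bonds of the two starting molecules stand at a C6-N8 bond order of 1.25 at the transition state, a C1-C4 bond order of 2.44 and an N8-N9 bond order of 2.27. C6-C1 has covered 29% of the way to its product bond order, and N9-C4 has covered 28% of the way to its product bond order. C6-C1 and N9-C4 are about equally far along at the transition state. The two forming bonds have made 28% of their change in bond order on average at the transition state. The blind forecast that the transition state would be central does not hold: the saddle point is early. The path has a single stage.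

A look at the atoms of the new ring comes next. C6 carries -0.27 e on C6 at the reactant end of the path and -0.17 e on C6 at the transition state. N9 carries -0.10 e on N9 at the reactant end of the path and -0.08 e on N9 at the transition state.

That leaves the price of the step. For the energies, the level is ωB97M-V/def2-TZVP//B3LYP-D3(BJ)/def2-SVP in the gas phase, the energies are given in electronic energy with zero-point energy and a barrier is counted from the complex of the two partners, unless something else is named. Bending the two molecules into their saddle-point shapes has a cost, and the electronic distortion energy of partner A at B3LYP-D3(BJ)/def2-SVP in the gas phase, 22.5 kcal/mol, is larger than that of partner B, 12.4 kcal/mol. Against that cost stands an electronic interaction energy of -19.2 kcal/mol between the two distorted partners at the transition state at B3LYP-D3(BJ)/def2-SVP in the gas phase. Over the whole step, the calculation arrives at a reaction energy of -38.5 kcal/mol in electronic energy with zero-point energy between the minima at the two ends of the path at ωB97M-V/def2-TZVP//B3LYP-D3(BJ)/def2-SVP in the gas phase. One figure for the climb is a 15.6 kcal/mol barrier in electronic energy above the separated molecules at B3LYP-D3(BJ)/def2-SVP in the gas phase. Next to it stands a 26.0 kcal/mol barrier in electronic energy with zero-point energy above the complex of the two partners at ωB97M-V/def2-TZVP//B3LYP-D3(BJ)/def2-SVP in the gas phase. The blind forecast of 24.0 kcal/mol for the barrier in electronic energy with zero-point energy above the complex of the two partners at ωB97M-V/def2-TZVP//B3LYP-D3(BJ)/def2-SVP in the gas phase was 2.0 kcal/mol too low, which counts as a hit.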